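The bonds to be made and broken are read from the reaction as drawn, `C[S@@:4](=[O:6])[CH2:7][CH:2]1CCCC1>>C[S:4][OH:6].C1CC[C:2](=[CH2:7])C1`. As drawn, from left to right, this step is a sulfoxide syn elimination. H2-C2 breaks and H2-O6 forms, with H2 passing from C2 to O6, and C7-S4 breaks. C2-C7 rises to a double bond. The reactant is a methyl sulfoxide: S4 bears a methyl group, the doubly bonded O6 and the methylene carbon C7, and its configuration is defined as drawn. C7 links S4 to C2, a carbon of a cyclopentane ring that also carries H2. Two neutral molecules stand on the product side. One is methylenecyclopentane, with C7 as the exocyclic methylene end on C2. The other is methanesulfenic acid, in which S4 is singly bonded to the methyl carbon and to O6, and O6 carries the former H2. One level serves throughout, B3LYP-D3(BJ)/def2-SVP, and the energies are electronic; the zero of every barrier is the reactant at its lowest located minimum; the geometries are those optimised in the gas phase, and a solvent model enters by single-point energies on them. This step's barrier stands at 24.0 kcal/mol in the gas phase and at 27.5 kcal/mol in a conductor-like polarizable continuum model of acetonitrile, a shift of +3.5 kcal/mol with the change of medium. With 106 steps of this class counted, a median shift of +2.0 kcal/mol is found, and a span of +0.8 kcal/mol to +3.0 kcal/mol for eight of ten; this step is one of the counted; it lies above that span. With a further step of the class in view, the class's rule gives that step's barrier in the conductor-like model of acetonitrile as the one in the gas phase plus 2.0 kcal/mol, the margin being 1.2 kcal/mol (so far does the span reach from its median); the margin speaks of the shift alone and leaves open whether the continuum model is right; with 1.2 kcal/mol of margin on 2.0 kcal/mol, eight cases of ten share the sign of the shift, while its size runs from +0.8 kcal/mol to +3.0 kcal/mol. On the present step 24.0 kcal/mol plus 2.0 kcal/mol comes out at 26.0 kcal/mol, beside 27.5 kcal/mol computed in the conductor-like model of acetonitrile; the two lie 1.5 kcal/mol apart, outside the margin; without the 2.0 kcal/mol of the rule the gap is 3.5 kcal/mol. This step's gas-phase barrier is better taken from ωB97M-V/def2-TZVP, which on the same geometries gives 37.4 kcal/mol.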